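I start with what is drawn. One partner is `CO[C:4]1=[CH:2]C[CH:7]=[CH:1]1`. It is a ring of five carbons. A methoxy group sits on C4. C4 is bonded to C2 and to C1, and the two ring double bonds are C2-C4 and C1-C7. A methylene carbon links C2 and C7. So C2 and C7 are the two ends of the diene. C2 stands right next to the methoxy-bearing C4. C7 is reached from C4 only through C1. The other partner is `FC[CH:8]=[O:6]`. C8 carries a hydrogen and a fluoromethyl group, and its double bond goes to O6.

Now the fork. C8 and O6 must bridge C2 and C7, and I see two ways to pair them. In the meta pairing, C2-C8 and C7-O6 form. The exo meta path runs `CO[C:4]1=[CH:2]C[CH:7]=[CH:1]1.FC[CH:8]=[O:6]>>CO[C:4]1=[CH:1][C@@H:7]2C[C@H:2]1[C@@H:8](CF)[O:6]2`. In the para pairing, C7-C8 and C2-O6 form. The endo para path runs `CO[C:4]1=[CH:2]C[CH:7]=[CH:1]1.FC[CH:8]=[O:6]>>CO[C:4]1=[CH:1][C@@H:7]2C[C@H:2]1[O:6][C@@H:8]2CF`. Each pairing comes as an endo path and an exo path. That makes four paths from one pair of molecules. In the exo meta path, C8-O6 drops to a single bond. C2-C4 and C1-C7 drop to single bonds as well, and C4-C1 rises to a double bond.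

What would one expect from the structures alone? The forecaster reasoned that the methoxy group would raise the electron density most at C2. It thought that C8 would be the electron-poor end of the aldehyde and that O6 would be the electron-rich end. The best match should then be C2 with C8. The forecaster argued that both meta paths should therefore lie below both para paths. It reasoned that the para pairing would force C2 onto the oxygen and give a less stabilized transition state. Inside each pairing the fluoromethyl group should decide between endo and exo. The forecaster reasoned that its carbon-fluorine dipole could sit over the methoxy-bearing alkene in the endo arrangement. It thought that endo should lie below exo in both pairings.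

The barriers come next. The setting, unless another is named: electronic energy, ωB97M-V/def2-TZVP//B3LYP-D3(BJ)/def2-SVP, the gas phase, with a barrier measured from the separated molecules. The blind forecast that the barriers would rise in the order the endo meta path, the exo meta path, the endo para path and the exo para path holds as far as the calculation tells them apart: in rising order of the barrier in electronic energy above the separated molecules at ωB97M-V/def2-TZVP//B3LYP-D3(BJ)/def2-SVP in the gas phase: the endo meta path, 12.4 kcal/mol, and the exo meta path, 13.4 kcal/mol, about the same; the endo para path, 19.6 kcal/mol; the exo para path, 21.2 kcal/mol.

Now I walk each path to its saddle point. At each one the reacting atoms form a ring of six atoms. Bond orders are Wiberg bond orders in the IAO basis, at B3LYP-D3(BJ)/def2-SVP.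

I take the meta pairing in its exo form. The optimised structure has lengths of 1.83 Å for C2-C8 and 2.24 Å for C7-O6 at the transition state of the exo meta path. How far have these bonds come? C2-C8 has covered 63% of the way to its product bond order, and C7-O6 has covered 28% of the way to its product bond order.

I go on to the para pairing in its endo form. Here I find lengths of 1.91 Å for C7-C8 and 2.13 Å for C2-O6 at the transition state of the endo para path. I read the bond orders again. C7-C8 has covered 56% of the way to its product bond order, and C2-O6 has covered 35% of the way to its product bond order.

Back to the meta pairing, in its endo form. This saddle point has lengths of 1.90 Å for C2-C8 and 2.18 Å for C7-O6 at the transition state of the endo meta path. Once more I ask how far the bonds have come. C2-C8 has covered 58% of the way to its product bond order, and C7-O6 has covered 29% of the way to its product bond order.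

One path remains, the para pairing in its exo form. Its geometry shows lengths of 1.90 Å for C7-C8 and 2.15 Å for C2-O6 at the transition state of the exo para path. And the bond orders? C7-C8 has covered 57% of the way to its product bond order, and C2-O6 has covered 34% of the way to its product bond order.

Now I set the barriers side by side. I compare each path with the endo meta path. The barrier in electronic energy above the separated molecules at ωB97M-V/def2-TZVP//B3LYP-D3(BJ)/def2-SVP in the gas phase of the endo meta path lies 7.2 kcal/mol below that of the endo para path. The barrier in electronic energy above the separated molecules at ωB97M-V/def2-TZVP//B3LYP-D3(BJ)/def2-SVP in the gas phase of the endo meta path lies 8.8 kcal/mol below that of the exo para path. The barrier in electronic energy above the separated molecules at ωB97M-V/def2-TZVP//B3LYP-D3(BJ)/def2-SVP in the gas phase of the endo meta path and that of the exo meta path lie 1.0 kcal/mol apart, which counts as about the same. The endo meta path and the exo meta path lie too close to name a winner.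

Where does each saddle point stand along its path? The transition state is central in all four paths. Which forming bond has gone further in each one? For the meta pairing, at the transition state of the exo meta path, C7-O6 is less advanced than C2-C8, and at the transition state of the endo meta path, C7-O6 is less advanced than C2-C8. For the para pairing, at the transition state of the endo para path, C2-O6 is less advanced than C7-C8, and at the transition state of the exo para path, C7-C8 is further along than C2-O6.

I finish with the products. The exo meta path has a reaction energy of -15.9 kcal/mol in electronic energy between the separate, relaxed molecules of the two sides at ωB97M-V/def2-TZVP//B3LYP-D3(BJ)/def2-SVP in the gas phase on the exo meta path. The endo para path comes to a reaction energy of -15.3 kcal/mol in electronic energy between the separate, relaxed molecules of the two sides at ωB97M-V/def2-TZVP//B3LYP-D3(BJ)/def2-SVP in the gas phase on the endo para path. The endo meta path has a reaction energy of -16.8 kcal/mol in electronic energy between the separate, relaxed molecules of the two sides at ωB97M-V/def2-TZVP//B3LYP-D3(BJ)/def2-SVP in the gas phase on the endo meta path. The exo para path shows a reaction energy of -14.5 kcal/mol in electronic energy between the separate, relaxed molecules of the two sides at ωB97M-V/def2-TZVP//B3LYP-D3(BJ)/def2-SVP in the gas phase on the exo para path.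

Does the reaction energy go along with the barrier here?

Among the four paths, in every pair that differs in both, the lower barrier in electronic energy above the separated molecules at ωB97M-V/def2-TZVP//B3LYP-D3(BJ)/def2-SVP in the gas phase goes with the lower reaction energy between the separate, relaxed molecules of the two sides; in two further pairs the barrier differs though the reaction energy does not.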